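`C/[N:7]=[N:1]/[NH:5][CH2:3]C`

A new bond C3-N1 has to be made and the bond C3-N5 has to be broken in `C/[N:7]=[N:1]/[NH:5][CH2:3]C>>C/[N:7]=[N+:1](/[NH-:5])[CH2:3]C`. A class means here the same pattern of bonds that form, break or change their order, between the same elements; its members are steps of two public data sets, computed anew. The reactant is a chain of three nitrogen atoms, N5, N1 and N7, with a carbon group at each end. N7 carries a methyl group and is drawn with a double bond to the central atom N1. N5 is joined to N1 by a single bond and carries one hydrogen and an ethyl group, whose methylene carbon is C3. N1 bears no substituent beyond its two nitrogen neighbours, and every atom of the reactant is drawn neutral. C3 is the reacting carbon: its other neighbours are two hydrogens and the methyl carbon of the ethyl group, and all three stay on it in the product as drawn. The ethyl group changes its place, passing from the terminal nitrogen N5 to the adjacent central nitrogen N1, with C3 as its point of attachment at both ends of the step. The hydrogen on N5 stays on that atom, and the reactant and the product are isomers. In the product, N1 has three neighbours, C3, N5 and N7, and carries a formal positive charge; N5 is bonded to N1 and its hydrogen and carries a formal negative charge. The double bond between N1 and N7 is drawn on both sides of the reaction, with the methyl group on N7 in both structures. On geometries from B3LYP-D3(BJ)/def2-SVP throughout: electronic energies in the gas phase, with barriers from the minimum at the reactant end of the path. This step's barrier is 79.5 kcal/mol at M06-2X/def2-TZVP and 78.2 kcal/mol at ωB97M-V/def2-TZVP: it moves by -1.3 kcal/mol. For that change the class's median is -0.1 kcal/mol over 59 steps computed alike; eight of ten lie between -1.8 kcal/mol and +0.6 kcal/mol; this step lies inside that span. The class's median move, -0.1 kcal/mol, is small: what counts on a next step of this class computed alike is the allowance: the barrier at M06-2X/def2-TZVP with the median added came within 1.7 kcal/mol of the barrier at ωB97M-V/def2-TZVP in eight of ten or more of these steps. For this step too the sum came within the allowance: 79.4 kcal/mol, 1.2 kcal/mol from its barrier at ωB97M-V/def2-TZVP; with nothing added the two barriers lie 1.3 kcal/mol apart; this step is one of the 59 steps counted.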